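On seeing `CC(O)(O)C(C)(C)OO` beside `CC(C)(O)[C@@](C)(O)OO`, the forecaster thought of an exchange of two oxygen substituents between neighbouring carbons. In the labelled form the reaction is `C[C:9](O)([OH:3])[C:4](C)(C)[O:6]O>>C[C@:9](O)([O:6]O)[C:4](C)(C)[OH:3]`. O3 belongs to a hydroxyl group on C9, and O6 is the inner oxygen of the hydroperoxy group on C4. C9-O3 breaks and C4-O6 breaks. C4-O3 forms and C9-O6 forms. The four reacting atoms make up a ring of four atoms at the transition state.

How costly should such an exchange be? The forecaster reasoned that two carbon-oxygen single bonds would have to be stretched at once. It reasoned that the electrons would have to be reorganised through the small ring with no pi system to support the bridging oxygens. The second hydroxyl group on C9 and the two methyl groups on C4 were expected to support some positive character on the carbons, so the forecaster expected the cost to be softened slightly.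

Where along the path should the transition state lie? The forecaster argued that each carbon would end with as many oxygen substituents as it began with, so the step should be close to thermoneutral. From that the forecaster inferred that the transition state would be central.

How long should the two breaking bonds be there? The forecaster judged the hydroperoxy group to be the somewhat better leaving group. It expected C4-O6 to be stretched a little further than C9-O3, and it expected the gap to stay small since both migrations would have to advance in one motion.

Now to the optimised structures, beginning with the bond from C9 to the hydroxyl oxygen. This bond starts from a C9-O3 distance of 1.40 Å at the reactant end of the path, and the saddle point has a C9-O3 distance of 1.97 Å at the transition state. The forecast of 2.02 Å for C9-O3 came out 0.05 Å too long, which counts as a hit.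

The bond from C4 to the hydroperoxy oxygen comes next. The calculation finds a C4-O6 distance of 1.43 Å at the reactant end of the path and then a C4-O6 distance of 2.12 Å at the transition state. For this bond, the forecast of 2.10 Å for C4-O6 came out 0.02 Å too short, which counts as a hit.

What of the two new bonds at the same point? C9-O6 at the transition state, 2.10 Å, is longer than C4-O3, 1.96 Å. The saddle point carries a single imaginary frequency of 713i cm-1.

The position of the transition state is read from bond orders; charges are IAO charges and bond orders are Wiberg bond orders in the IAO basis, at B3LYP-D3(BJ)/def2-SVP. Among the breaking bonds, C9-O3 stands at 69% of its change in bond order at the transition state and C4-O6 stands at 74% of its change in bond order. Among the forming bonds, C4-O3 stands at 37% of its change in bond order and C9-O6 stands at 23% of its change in bond order. Over the whole set, on average the four forming and breaking bonds stand at 51% of their change in bond order. As to where the saddle point lies, the blind forecast that the transition state would be central holds: the transition state is central.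

The height of the climb is the remaining question. As a convention, barriers are counted from the minimum at the reactant end of the path; unless something else is named they are given in electronic energy, in the gas phase, at M06-2X/def2-TZVP//B3LYP-D3(BJ)/def2-SVP. The two ends of the path are linked by a reaction energy in electronic energy between the minima at the two ends of the path at M06-2X/def2-TZVP//B3LYP-D3(BJ)/def2-SVP in the gas phase that comes to 2.3 kcal/mol. Between them stands an 88.7 kcal/mol barrier in electronic energy above the minimum at the reactant end of the path at M06-2X/def2-TZVP//B3LYP-D3(BJ)/def2-SVP in the gas phase. On this last item, the blind forecast of 52.0 kcal/mol for the barrier in electronic energy above the minimum at the reactant end of the path at M06-2X/def2-TZVP//B3LYP-D3(BJ)/def2-SVP in the gas phase came out 36.7 kcal/mol too low.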